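`CC(C)/[CH:2]=[S+:7]/[O-:6].C/[CH:4]=[CH:8]\C(F)(F)F>>CC(C)[C@H:2]1[S:7][O:6][C@@H:8](C(F)(F)F)[C@H:4]1C`

`CC(C)/[CH:2]=[S+:7]/[O-:6].CC/[CH:8]=[CH:4]\C>>CC[C@H:8]1[O:6][S:7][C@@H:2](C(C)C)[C@H:4]1C`

As drawn, from left to right, either reaction is a 1,3-dipolar cycloaddition of a sulfine (a thiocarbonyl oxide) to an alkene.

One change separates the two structures: the group on C8. It is a trifluoromethyl group in the trifluoromethyl member and an ethyl group in the ethyl member. C8 is one of the two alkene carbons and takes on a new bond in the cycloaddition, so the changed group sits directly on a reacting atom. Everything else is shared. The sulfine is the same molecule in both: C2 carries an isopropyl group and a hydrogen and is double-bonded to S7, which has a formal plus charge, and S7 is bonded to O6, which has a formal minus charge. Each alkene has C4 double-bonded to C8, with a methyl group on C4 and the varied group drawn cis to it. Two bonds form in both reactions: C2-C4 and O6-C8. No bond is drawn as breaking. C2-S7 drops to a single bond and C4-C8 drops to a single bond. Each product is a neutral five-membered ring running C2, S7, O6, C8, C4, with the isopropyl group on C2, the methyl group on C4 and the varied group on C8, the ring atom bonded to O6.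

Gaps of 1.0 kcal/mol or less are left uncalled; for either member a barrier is the height above the separated molecules; one set of geometries, from B3LYP-D3(BJ)/def2-SVP, serves both levels; every barrier below is an electronic energy in the gas phase.

The trifluoromethyl member's barrier stands at 8.9 kcal/mol and the ethyl member's at 7.4 kcal/mol at B3LYP-D3(BJ)/def2-SVP: the ethyl member has the lower barrier, by 1.5 kcal/mol.

At ωB97M-V/def2-TZVP one finds a barrier of 21.3 kcal/mol for the trifluoromethyl member and of 18.6 kcal/mol for the ethyl member; the gap is 2.7 kcal/mol, and the lower barrier is the ethyl member's.

The trifluoromethyl member's barrier moves by +12.4 kcal/mol from B3LYP-D3(BJ)/def2-SVP to ωB97M-V/def2-TZVP, the ethyl member's by +11.2 kcal/mol; the ethyl member's barrier less the trifluoromethyl member's makes a gap of -1.5 kcal/mol before the change and of -2.7 kcal/mol after, a move of 1.2 kcal/mol.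

With 435 pairs of 354 reactions of this class counted, a barrier's move has a median size of 11.6 kcal/mol, a gap's move one of 0.7 kcal/mol, and eight of ten gaps move by no more than 1.1 kcal/mol; the order that is called at B3LYP-D3(BJ)/def2-SVP, in 296 pairs, stands at ωB97M-V/def2-TZVP in 248, is turned round in none and is too close to call in 48; this pair is among those counted.

For a further pair of this class, the gap at ωB97M-V/def2-TZVP is estimated as the gap at B3LYP-D3(BJ)/def2-SVP, plus or minus 1.1 kcal/mol in eight cases of ten; the barriers themselves move at least twice as far: 11.6 kcal/mol in the median against 0.7 kcal/mol; none of these numbers says how accurate either level is.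

For this pair the gap's move is 1.2 kcal/mol: beyond the 1.1 kcal/mol that covers eight cases of ten; the pair's order holds: the ethyl member has the lower barrier at B3LYP-D3(BJ)/def2-SVP and at ωB97M-V/def2-TZVP.

How often such an estimate holds was counted on some computed cases of the class; for further cases it may hold less often.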